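The ring of atoms in which the bonds change is where I start, and the drawn reaction lays it out: `c1coc(/[CH:8]=[CH:2]/[CH:3]=[CH2:4])c1.O=C1C=C(Br)C(=O)[CH:7]=[CH:6]1>>O=C1C=C(Br)C(=O)[C@@H:7]2[C@@H:8](c3ccco3)[CH:2]=[CH:3][CH2:4][C@H:6]12`. Six atoms make that ring: C4, C3, C2, C8, C7 and C6. C4-C6 forms and C8-C7 forms. C4-C3 drops to a single bond, C2-C8 drops to a single bond and C6-C7 drops to a single bond, while C3-C2 rises to a double bond. The furan ring stays on C8, and the bromine stays on the other carbon-carbon double bond of its ring, outside the six reacting atoms. As drawn, from left to right, this step is a Diels-Alder reaction. The calculation has this saddle point as exo: the rest of the dienophile's ring, the ring that holds C6 and C7, points away from the diene's two inner carbons, C3 and C2.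

When I want one number for this step, which number do I quote? How high is the climb in each kind of energy, and from which starting point is it counted? Those two questions need ground rules. Here the level is ωB97M-V/def2-TZVP//B3LYP-D3(BJ)/def2-SVP in the gas phase, energies are told in electronic energy and a barrier is measured from the separated molecules, save where something else is named.

On those terms, this step has a barrier of 13.2 kcal/mol at ωB97M-V/def2-TZVP//B3LYP-D3(BJ)/def2-SVP in the gas phase, in electronic energy, above the separated molecules. With the vibrations brought in at their zero point, the step shows a barrier of 14.9 kcal/mol at ωB97M-V/def2-TZVP//B3LYP-D3(BJ)/def2-SVP in the gas phase, in electronic energy with zero-point energy, above the separated molecules. The enthalpy of activation is the heat that the molecules must take up in going from the starting point to the saddle point. Here the calculation arrives at a barrier of 14.2 kcal/mol at ωB97M-V/def2-TZVP//B3LYP-D3(BJ)/def2-SVP in the gas phase, in enthalpy, above the separated molecules. The next kind of energy brings a barrier of 28.9 kcal/mol at ωB97M-V/def2-TZVP//B3LYP-D3(BJ)/def2-SVP in the gas phase, in free energy (harmonic, 1 atm), above the separated molecules. A separate treatment of the low modes gives a barrier of 29.9 kcal/mol at ωB97M-V/def2-TZVP//B3LYP-D3(BJ)/def2-SVP in the gas phase, in free energy (low modes after Grimme, 1 atm), above the separated molecules. A change of standard state brings a barrier of 27.0 kcal/mol at ωB97M-V/def2-TZVP//B3LYP-D3(BJ)/def2-SVP in the gas phase, in free energy (harmonic, 1 M), above the separated molecules. With both of those changes, the step has a barrier of 28.0 kcal/mol at ωB97M-V/def2-TZVP//B3LYP-D3(BJ)/def2-SVP in the gas phase, in free energy (low modes after Grimme, 1 M), above the separated molecules.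

From where should the count begin? Take the complex that the two molecules form as the zero, and the step shows a barrier of 18.1 kcal/mol at ωB97M-V/def2-TZVP//B3LYP-D3(BJ)/def2-SVP in the gas phase, in electronic energy, above the complex of the two partners. The same zero also yields a barrier of 20.6 kcal/mol at ωB97M-V/def2-TZVP//B3LYP-D3(BJ)/def2-SVP in the gas phase, in free energy (harmonic, 1 atm), above the complex of the two partners. Counted from the complex of the two partners the barrier in electronic energy at B3LYP-D3(BJ)/def2-SVP in the gas phase is 9.6 kcal/mol higher than counted from the separated molecules. The depth of the complex is no sharp number here: in a double-zeta basis close partners borrow each other's basis functions, and that lowers both the complex and the transition state by a few kcal/mol against the separated molecules.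

Where does the step lead? The step has a -26.0 kcal/mol reaction energy at B3LYP-D3(BJ)/def2-SVP in the gas phase, in electronic energy, between the minima at the two ends of the path. The calculation also gives a -35.2 kcal/mol reaction energy at ωB97M-V/def2-TZVP//B3LYP-D3(BJ)/def2-SVP in the gas phase, in electronic energy, between the minima at the two ends of the path.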